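On seeing the two structures, the forecaster thought of a dipole adding across a triple bond, with both new bonds made in one passage. Before that reasoning is retold, the molecules need names: partner A is `C[Si](C)(C)[CH:5]=[N+:8]=[N-:2]`, which bears N2, C5 and N8, and partner B is `C[C:6]#[C:3]Br`, which bears C3 and C6. As drawn, C5 carries the trimethylsilyl group and a hydrogen, C6 carries a methyl group, and C3 carries the bromine atom. C5-C6 forms and N2-C3 forms, so a five-membered ring with two nitrogen atoms closes.

The forecaster reasoned that C5 is the nucleophilic end of the dipole. It reasoned that the silyl group would leave that character much as it stands in any diazoalkane. The forecaster judged that bromine pulls electron density away from C3 and that the methyl group gives weakly to C6. The forecaster concluded that C6 should be the electrophilic partner for C5. Since the carbon-carbon bond would join the two best matched ends, the forecaster expected it to run ahead of the carbon-nitrogen bond and to be the shorter of the two at the saddle point. Both distances were expected to remain a long way from their final values, so the transition state should come early on the path. On the barrier, the forecaster argued that bending a linear alkyne would cost energy and that the bromine atom should help the orbital interaction. It reasoned that the count would start from a complex lying somewhat below the separated partners.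

What has to be known now? To begin with, is the located structure a saddle point of the right kind? It carries a single imaginary frequency of 441i cm-1, and the reacting atoms form a ring of five atoms there. How do the two new bonds share in that motion? In the calculation, of the stretching of the two forming bonds in the imaginary mode, C5-C6 makes up 55%, and of the stretching of the two forming bonds in the imaginary mode, N2-C3 makes up 45%.

How long is the carbon-carbon contact? The optimised saddle point has C5-C6 at 2.31 Å at the transition state, to be set beside C5-C6 at 1.47 Å at the product end of the path. On this distance, the blind forecast of 2.20 Å for C5-C6 at the transition state came out 0.11 Å too short, which counts as a hit. And the carbon-nitrogen contact? The same geometry shows N2-C3 at 2.27 Å, while the ring ends with N2-C3 at 1.40 Å at the product end of the path. The blind forecast of 2.55 Å for N2-C3 at the transition state came out 0.28 Å too long.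

Lengths alone do not tell how much bonding exists, and a convention is needed for that: bond orders are Wiberg bond orders in the IAO basis and charges are IAO charges, at B3LYP-D3(BJ)/def2-SVP. With it, the bond order of C5-C6 at the transition state, 0.29, and that of N2-C3, 0.26, are about the same. How much of the whole change is that? By the computed bond orders, C5-C6 stands at 27% of its change in bond order at the transition state, and N2-C3 stands at 22% of its change in bond order. The old multiple bonds can be asked the same thing: the analysis assigns C6-C3 with a bond order of 2.47 and N8-N2 with a bond order of 2.28. Has charge moved between the partners? It has, as partner A has given up 0.14 e of charge at the transition state. Where, then, does the saddle point lie on the path? Here the blind forecast that the transition state would be early holds: the transition state is early.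

The last question is how high the climb is, and that needs a stated convention too: energies are given in electronic energy at ωB97M-V/def2-TZVP//B3LYP-D3(BJ)/def2-SVP in the gas phase, unless something else is named, and a barrier is counted from the complex of the two partners. The ring closure ends with a reaction energy in electronic energy between the minima at the two ends of the path at ωB97M-V/def2-TZVP//B3LYP-D3(BJ)/def2-SVP in the gas phase that comes to -56.8 kcal/mol. For the climb itself the calculation gives a barrier in electronic energy above the complex of the two partners at ωB97M-V/def2-TZVP//B3LYP-D3(BJ)/def2-SVP in the gas phase that comes to 24.0 kcal/mol. Regarding that height, the blind forecast of 20.0 kcal/mol for the barrier in electronic energy above the complex of the two partners at ωB97M-V/def2-TZVP//B3LYP-D3(BJ)/def2-SVP in the gas phase came out 4.0 kcal/mol too low.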